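The bonds to make and break are read off `CC[CH:4]=[C:3]=O.CC(C)(C)C=[C:2]=[O:1]>>CC[C@H:4]1[C:3](=O)[O:1]/[C:2]1=C/C(C)(C)C`: C4-C2 and C3-O1 have to be made, and C4-C3 and C2-O1 each drop to a single bond. The step drawn here, read from left to right, is a [2+2] cycloaddition of two ketenes to a 4-alkylidene beta-lactone (the diketene type). No bond drawn on the left is gone entirely on the right. The left side holds two separate ketenes. In the ethyl ketene `CC[CH:4]=[C:3]=O`, C3 is the central carbon of the ketene unit and C4 is its end carbon, which carries the ethyl group and a hydrogen. In the tert-butyl ketene `CC(C)(C)C=[C:2]=[O:1]`, C2 is the central carbon and O1 is its oxygen. The right side holds one molecule, `CC[C@H:4]1[C:3](=O)[O:1]/[C:2]1=C/C(C)(C)C`. This product contains a four-membered ring with one oxygen atom in it. The new C4-C2 bond joins the end carbon of the ethyl ketene to the central carbon of the tert-butyl ketene. The new C3-O1 bond joins the central carbon of the ethyl ketene to the oxygen of the tert-butyl ketene. C4 becomes a stereocentre, and the product is drawn with one definite configuration there. C2 ends up in a double bond to a carbon outside the ring, and that outside carbon bears the tert-butyl group, drawn trans to O1. Both reaction energies are taken between the separate, relaxed molecules of the two sides, the reactant side's energy being taken off the product side's; a single level serves throughout, B3LYP-D3(BJ)/def2-SVP in the gas phase, for geometries and harmonic frequencies too; the class is one in which two molecules become one; free energies are for ideal gases at 298.15 K, each species at 1 atm. This step's reaction energy: -30.4 kcal/mol in electronic energy, -12.4 kcal/mol in free energy; the correction is +18.0 kcal/mol. +14.6 kcal/mol is the entropy term by itself: two freely moving molecules have become one, which trades translation and rotation for vibration; the remaining +3.4 kcal/mol of the correction comes from zero-point energy and thermal enthalpy. Whatever the class, over 22,021 computed steps in which two molecules become one, the largest with 28 non-hydrogen atoms, the correction has a median of +18.1 kcal/mol, and four in five lie between +16.1 kcal/mol and +19.7 kcal/mol; where no class is known, add 18.1 kcal/mol to the electronic reaction energy and keep a margin of 2.0 kcal/mol. The margin is too narrow for some kinds of joining, though, whose correction is only about 15 kcal/mol. Counting this class alone, 134 steps give a median correction of +17.4 kcal/mol, four in five between +16.9 kcal/mol and +18.1 kcal/mol; the step told here stands inside that range. On a further step of the class the estimate of the reaction energy in free energy is its electronic reaction energy plus 17.4 kcal/mol, give or take 0.7 kcal/mol, as far as that range reaches from the median; it is the correction's spread that the margin measures: how accurate the reaction energy is at this level is another matter. On this step the coarser rule gives -12.3 kcal/mol against -12.4 kcal/mol computed: 0.1 kcal/mol apart, inside the coarser rule's margin of 2.0 kcal/mol. By the class's rule the estimate is -30.4 kcal/mol plus 17.4 kcal/mol, or -13.0 kcal/mol: a gap of 0.6 kcal/mol to the computed -12.4 kcal/mol, inside that rule's margin of 0.7 kcal/mol; the nearer estimate is the coarser one.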